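The bonds to be made and broken are read off `[C@@H](CC)(C)[C@@H]([CH:1]=[O:8])NC(OC(C)(C)C)=O.[N:6]1([C:7]2=[CH:4]COCC2)CCC[C@H]1C([OH:5])=O>>[O-:5]C(=O)[C@H]1/[N+:6](=[C:7]2/[C@H:4]([C@@H:1]([OH:8])[C@@H](NC(OC(C)(C)C)=O)[C@H](CC)C)COCC2)CCC1`: C1-C4 and O8-H5 form, and H5-O5 breaks. In kind, the step is an addition of a proline enamine to an aldehyde. C1 is the aldehyde carbon of the substrate and carries O8; its neighbouring carbon bears the nitrogen of a tert-butyl carbamate and a sec-butyl group. C4 is the ring carbon of the pyranone proline enamine that is doubly bonded to C7, in a six-membered ring with one ring oxygen. C7 carries N6, the nitrogen of a five-membered ring, and the carbon next to N6 in that ring bears the carboxylic acid group whose O5 holds H5. So H5 changes partner, from O5 to O8. The drawn product shows the remaining changes: C7-C4 drops to a single bond, N6-C7 rises to a double bond, and C1-O8 becomes a single bond, with a formal positive charge on N6 and a formal negative charge on O5.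

How close are C1 and C4 at the saddle, and which oxygen is H5 nearer to there? The optimised structure has a C1-C4 separation of 2.02 Å in the transition structure. For the transferring hydrogen, O8-H5 at the saddle point, 1.49 Å, is longer than H5-O5, 1.03 Å. For comparison, the acid group of the enamine shows H5-O5 of length 0.98 Å at the reactant end of the path. The calculation gives C1-C4 of length 1.58 Å at the product end and O8-H5 at 1.00 Å at the product end.

What do the bond orders say about the same structure? Here bond orders are Wiberg's, computed with GFN2-xTB. For the three bonds named in the opening, the saddle point has a bond order of 0.41 for C1-C4 in the transition structure, a bond order of 0.15 for O8-H5 and a bond order of 0.68 for H5-O5. The bonds that change in order around the reacting carbons show a bond order of 1.34 for C7-C4, a bond order of 1.38 for N6-C7 and a bond order of 1.47 for C1-O8.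

How high is the barrier, and where does the step come out? OrbMol v2 (a neural network potential) gave structures and energies. For the heights, the measure is gas-phase electronic energy, from the complex of the two partners, if nothing else is said. The computation finds a 13.9 kcal/mol barrier. The step comes with a reaction energy of 1.9 kcal/mol between the minima at either end. The barrier is that of a single initial conformer. The potential mimics ωB97M-V with def2-TZVPD. The energy of the saddle point was lowered by three tenths of a kcal/mol, a correction fitted to DFT on similar steps.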